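What does the transition state of this ring closure look like, and how high does it stand? The reaction as drawn is `CC[N+:1](=[CH2:6])[O-:2].c1ccc([N:7]=[C:3]=[S:9])cc1>>CC[N:1]1[CH2:6][S:9]/[C:3](=[N:7]/c2ccccc2)[O:2]1`. As drawn, from left to right, this step is a 1,3-dipolar cycloaddition of a nitrone to an isothiocyanate. This way round at the carbon-sulfur double bond is one of several ways in which these two partners could add: at either double bond of the isothiocyanate group, and either way round at each; calculation alone does not settle which way such partners take in an experiment. By the labels of the drawing, partner A is `[CH2:6]=[N+:1]([O-:2])CC`, which bears N1, O2 and C6, and partner B is `[S:9]=[C:3]=[N:7]c1ccccc1`, which bears C3, N7 and S9.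

In partner A, N1 carries the ethyl group, a double bond to the methylene carbon C6 and a single bond to O2, which has no other neighbour. In partner B, C3 stands between S9 and N7 with a double bond to each, and N7 bears the phenyl group. Comparing the two sides of the arrow, two bonds form, C6-S9 and O2-C3. C6-N1 drops to a single bond, and S9-C3 drops to a single bond as well. The product holds a five-membered ring. N7 stands outside that ring, with its double bond to C3 and its phenyl group in place.

Does the path pass through an intermediate on its way to that ring, and how long are the new bonds at the saddle point? The path runs in one stage, and the saddle point has 2.51 Å for C6-S9 and 1.81 Å for O2-C3 at the transition state. At the other end of the path stand C6-S9 at 1.86 Å at the product end of the path and O2-C3 at 1.38 Å.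

By bond order is meant the Wiberg bond order in the IAO basis, by charge the IAO charge, at B3LYP-D3(BJ)/def2-SVP. How much of their change have the two new bonds made by then, and what has become of the bonds that give up order? For the new bonds, the bond order of O2-C3 at the transition state, 0.49, is larger than that of C6-S9, 0.35. C6-S9 has made 37% of its change in bond order at the transition state, and O2-C3 has made 49% of its change in bond order. On average the two forming bonds stand at 43% of their change in bond order, and this is a central transition state. The framework of the partners has C6-N1 with a bond order of 1.48 at the transition state and S9-C3 with a bond order of 1.42. Beside them stand N1-O2 with a bond order of 1.11 and C3-N7 with a bond order of 1.90.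

Does charge pass from one partner to the other on the way to this point, and in which direction? Partner A has given up 0.16 e of charge at the transition state, and partner B has taken up 0.16 e of charge at the transition state. The reactant end has O2 with a charge of -0.53 e at the reactant end of the path, and the saddle point has O2 with a charge of -0.41 e at the transition state.

Turning from structure to energy, the level is ωB97M-V/def2-TZVP//B3LYP-D3(BJ)/def2-SVP in the gas phase, the energies are given in electronic energy and a barrier is counted from the complex of the two partners, unless something else is named. What does it cost to bring each partner into its transition-state shape, and what comes back as the two interact? On the cost side, the electronic distortion energy of partner A at B3LYP-D3(BJ)/def2-SVP in the gas phase, 11.5 kcal/mol, is smaller than that of partner B, 22.6 kcal/mol. The 11.5 kcal/mol of electronic energy to distort partner A, the 22.6 kcal/mol of electronic energy to distort partner B and the electronic interaction energy of -26.3 kcal/mol between them add up to the barrier of 7.8 kcal/mol in electronic energy above the separated molecules at B3LYP-D3(BJ)/def2-SVP in the gas phase. The step itself carries a 17.4 kcal/mol barrier at ωB97M-V/def2-TZVP//B3LYP-D3(BJ)/def2-SVP in the gas phase, in electronic energy, above the complex of the two partners. Where does the step end? It closes with a -11.5 kcal/mol reaction energy at ωB97M-V/def2-TZVP//B3LYP-D3(BJ)/def2-SVP in the gas phase, in electronic energy, between the minima at the two ends of the path.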